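What barrier and what lengths of the two changing bonds at the saddle point belong to the step `O=c1[nH]ncc(N2CC[N:3](CCC2)Cc2c(cccc2)C)c1Br.[CH3:7][Br:5]>>Cc1ccccc1C[N@+:3]1([CH3:7])CCCN(c2cn[nH]c(=O)c2Br)CC1.[Br-:5]`?

On seeing the structures the forecaster reasoned that two neutral partners would become an ammonium cation and a bromide anion. It reasoned that only the molecule itself could stabilise that separation of charge. The forecaster judged N3 to be a basic alkyl amine nitrogen whose lone pair should stay out of the heteroaromatic ring. The other ring nitrogen was thought to be conjugated with the bromine-bearing ring. The forecaster argued that a methyl group should be an undemanding electrophile. It expected the benzyl group and the ring methylenes to cost little. It expected the large framework to help stabilise the developing ion pair. The forecaster assumed that small amines with bromomethane would serve as a guide to the electronic barrier. It reasoned that the free energy correction should add little, since the two partners would be associated beforehand. It expected some cost from the tightening of low modes. At the saddle point the carbon-bromine bond should be stretched beyond its normal length. The forming bond from N3 to C7 should be fairly advanced and should stay longer than a finished bond.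

What happens here is an SN2 attack on an alkyl halide by a tertiary amine.

The substrate has a seven-membered ring with two nitrogens. One ring nitrogen carries a benzyl group with a methyl group at its ortho position, and the other carries the brominated ring. The bromomethane supplies C7 and Br5. Between the reactants and the products N3-C7 forms and C7-Br5 breaks. In the product N3 carries four carbon substituents and a positive formal charge, and Br5 is a bromide anion.

The source of energies and coordinates is OrbMol v2, which is a neural network potential. Gas-phase free energy (low modes after Grimme, at 298 K and 1 atm) is meant, counted from the complex of the two partners, where nothing else is named.

How high is the step? The calculation yields a 30.9 kcal/mol barrier. The blind forecast of 19.0 kcal/mol for the barrier lies 11.9 kcal/mol under the calculated value. The path was traced from one starting conformer.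

How far have the two bonds changed? GFN2-xTB gave both the charges and the Wiberg bond orders. The two changing bonds carry a bond order of 0.36 for N3-C7 at the saddle point and a bond order of 0.58 for C7-Br5.

The bond to bromine comes next in the geometries, with C7-Br5 of length 1.94 Å at the reactant end of the path and a C7-Br5 distance of 2.44 Å in the transition structure. For this carbon-bromine bond, the guess of 2.48 Å for C7-Br5 is 0.04 Å longer than the calculated value.

The optimised structures give the bond to nitrogen as an N3-C7 distance of 1.51 Å at the path's product end and an N3-C7 distance of 1.97 Å in the transition structure. The forecast of 2.08 Å for N3-C7 is 0.11 Å longer than the calculated value. The potential was trained to match ωB97M-V with def2-TZVPD.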